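Three groups sit on the five-membered ring of the reactant in `C[c:7]1[nH][c:1](O)[cH:8][c:4]1N>>C[C:7]12N[C:1]1(O)[CH:8]=[C:4]2N`: a methyl group on C7, a hydroxyl group on C1 and an amino group on C4. C8 carries one hydrogen, and the ring nitrogen, which stands between C7 and C1, carries another. The reactant is a substituted pyrrole, and its ring runs from C1 through C8 and C4 to C7 and back through the nitrogen. Its class: steps of two public data sets, computed anew, in which bonds between the same elements form, break and change their order in the same pattern.

In the Kekulé drawing of the ring, C1-C8 and C7-C4 are the two double bonds and C4-C8 is the single bond between them. C7 and C1 are not bonded to each other in the reactant, and their one link is the ring nitrogen. The step joins these two carbons: C1-C7 forms as a new carbon-carbon single bond across the ring. C1-C8 drops to a single bond, C7-C4 drops to a single bond, and C4-C8 rises to a double bond. No bond is drawn as breaking, no atom leaves and no hydrogen changes its position, so reactant and product are isomers. Neither structure carries a formal charge.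

The product is bicyclic. C1-C7 is shared by a new three-membered ring, closed through the nitrogen, and a new four-membered ring of C1, C8, C4 and C7, which holds the double bond. C7 now bears the methyl group, the nitrogen, C1 and C4. C1 bears the hydroxyl group, the nitrogen, C7 and C8. C4 carries the amino group on the double bond, and C8 carries its hydrogen there.

Both barriers are electronic energies in the gas phase, counted from the minimum at the reactant end of the path, on geometries from B3LYP-D3(BJ)/def2-SVP. At M06-2X/def2-TZVP this step's barrier is 82.2 kcal/mol, at ωB97M-V/def2-TZVP 80.9 kcal/mol: a move by -1.3 kcal/mol. For that change the class's median is -1.2 kcal/mol over 60 steps computed alike; eight of ten lie between -1.9 kcal/mol and -0.7 kcal/mol; this step lies inside that span. Add the class's median to a barrier at M06-2X/def2-TZVP: in eight of ten or more of these steps the sum lay within 0.7 kcal/mol of the barrier at ωB97M-V/def2-TZVP; on a next step of the class allow for as much. This step's own sum, 81.0 kcal/mol, misses its barrier at ωB97M-V/def2-TZVP by 0.1 kcal/mol: within the allowance; with nothing added the two barriers lie 1.3 kcal/mol apart; this step is itself among the 60 steps counted.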